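You start with what the drawing tells you, namely which groups sit on the reacting atoms, and here it is: `[H]/[N:7]=[N+:3](/[CH:5]=O)[CH-:8]C>>[H]/[N:7]=[N:3]\[CH:8](C)[CH:5]=O`. A carbon-carbon bond forms and a carbon-nitrogen bond breaks: this step and the other members of its class, steps that start from one molecule, taken from a public data set and computed anew, share this pattern of bonds. Of a structure only the changing bonds, and which of them have an atom in common, decide on membership; 10 non-hydrogen atoms is the largest member's size. What do you see on the reactant? It is a single molecule with six non-hydrogen atoms, and N3 stands at its centre. N3 carries the formal positive charge and has three neighbours: a double bond joins it to N7, and single bonds join it to C5 and C8. And what sits on those neighbours? N7 bears one hydrogen. C5 is the carbon of a formyl group, with one hydrogen and a double bond to oxygen. C8 carries the formal negative charge, one hydrogen and a methyl group, and the two formal charges therefore sit on adjacent atoms. Which bonds change as drawn? C8-C5 forms and C5-N3 breaks, one bond of each kind, and you can read this as the formyl group passing from N3 to C8. At the saddle point C5, N3 and C8 form a three-membered ring, and N7 lies outside it. What is new in the product? C8 now bears the formyl group beside its methyl group and hydrogen, N3 has two neighbours, C8 and N7, and the molecule has no formal charges.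

Counted from the minimum at the reactant end of the path: electronic energies, gas phase, geometries from B3LYP-D3(BJ)/def2-SVP throughout. Between M06-2X/def2-TZVP and ωB97M-V/def2-TZVP this step's barrier moves by -0.5 kcal/mol: from 23.4 kcal/mol to 22.9 kcal/mol. For that change the class's median is -0.4 kcal/mol over 155 steps computed alike; eight of ten lie between -1.3 kcal/mol and +1.2 kcal/mol; this step lies inside that span. In the median the class hardly moves, by -0.4 kcal/mol: what matters is the allowance; for a next step of this class computed alike, add the class's median to its barrier at M06-2X/def2-TZVP and allow 1.6 kcal/mol either way for the barrier at ωB97M-V/def2-TZVP: in the class itself that held for eight of ten or more of the steps. This step's own barriers, 23.4 kcal/mol at M06-2X/def2-TZVP and 22.9 kcal/mol at ωB97M-V/def2-TZVP, differ by 0.5 kcal/mol; the sum with the median, 23.0 kcal/mol, is 0.1 kcal/mol off, within the allowance. This step is one of the 155 steps counted.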